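`Oc1ccc([C:9](/[CH:8]=[CH:6]\[CH:3]=[CH2:2])=[CH2:5])cc1>>Oc1ccc([C:9]2=[CH:8][CH:6]=[CH:3][CH2:2][CH2:5]2)cc1`

`c1ccc(O[C:9](/[CH:8]=[CH:6]\[CH:3]=[CH2:2])=[CH2:5])cc1>>c1ccc(O[C:9]2=[CH:8][CH:6]=[CH:3][CH2:2][CH2:5]2)cc1`

The two reactions shown share their class: either one, taken from left to right as drawn, is a 6 pi electrocyclic ring closure.

Both reactions share one reacting chain of six carbon atoms, C2, C3, C6, C8, C9 and C5, and one set of bond changes along it. The left-hand side of each reaction is an open-chain triene with double bonds at C2-C3, C6-C8 and C9-C5, and with single bonds at C3-C6 and C8-C9. The right-hand side of each reaction is a substituted six-membered carbon ring with two double bonds. C2-C5 forms and joins the two methylene ends of the chain. C3-C6 and C8-C9 each rise to a double bond. C2-C3, C6-C8 and C9-C5 each drop to a single bond. No bond breaks as drawn. The one group that is changed is the substituent on C9. In the 4-hydroxyphenyl member, C9 is bonded directly to a carbon of a hydroxyl-bearing benzene ring. In the phenoxy member, C9 is bonded to an oxygen atom, which carries a benzene ring. On both sides, each group stands on C9, an atom of the changing bonds C9-C5 and C8-C9, and C9 is bonded to C5, one end of the new bond.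

Structures are not part of the comparison: reactants and products are those optimised at B3LYP-D3(BJ)/def2-SVP for both levels; which member has the lower, that is the more negative, reaction energy is said only for differences above 1.0 kcal/mol; neither the kind of energy nor the medium changes: each number is an electronic reaction energy in the gas phase; both reaction energies are defined alike: the difference between the reactant and the product, each at its lowest located minimum, with the left-hand side subtracted.

The 4-hydroxyphenyl member has a reaction energy of -21.4 kcal/mol at M06-2X/def2-TZVP, the phenoxy member one of -20.2 kcal/mol: a difference of 1.2 kcal/mol, and the 4-hydroxyphenyl member lies lower.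

At ωB97M-V/def2-TZVP the 4-hydroxyphenyl member shows a reaction energy of -22.4 kcal/mol, the phenoxy member one of -21.7 kcal/mol, 0.7 kcal/mol from each other: no lower member is named.

On paper, the phenoxy member's reaction forwards and the 4-hydroxyphenyl member's backwards add up to an exchange, whose energy is the phenoxy member's reaction energy less the 4-hydroxyphenyl member's.

The step from M06-2X/def2-TZVP to ωB97M-V/def2-TZVP changes the reaction energy of the 4-hydroxyphenyl member by -1.0 kcal/mol and that of the phenoxy member by -1.5 kcal/mol; that takes the difference from +1.2 kcal/mol to +0.7 kcal/mol: a change of 0.5 kcal/mol.

In this class, where 108 pairs of 88 reactions are counted, 0.3 kcal/mol is the median size of a difference's change, 1.6 kcal/mol that of a reaction energy's shift; in eight pairs out of ten the change is 0.5 kcal/mol or less; a lower member is named at M06-2X/def2-TZVP in 57 pairs; at ωB97M-V/def2-TZVP that member stays lower in 46, gives way in none, and the call is too close in 11; that count includes this pair.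

For one more pair from the class, take the difference as it stands at M06-2X/def2-TZVP and use that value at ωB97M-V/def2-TZVP: eight pairs out of ten stay within 0.5 kcal/mol; the ranking is kept in 46 of 57 ranked pairs; the 0.3 kcal/mol of a difference compares with 1.6 kcal/mol for a reaction energy on its own: at least double; the counts compare one setting with the other and give no verdict on either level.

Carried over unchanged, this pair's difference would be off by 0.5 kcal/mol, within the 0.5 kcal/mol allowed; at M06-2X/def2-TZVP the lower reaction energy belongs to the 4-hydroxyphenyl member; at ωB97M-V/def2-TZVP the call is too close.

How often such an estimate holds was counted on some computed cases of the class; for further cases it may hold less often.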